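The structures of `C1COC(/[CH:7]=[CH:9]/[CH2:6][O:4][CH:8]=[CH2:5])O1>>C1COC([C@@H:7]([CH2:5][CH:8]=[O:4])[CH:9]=[CH2:6])O1` put a five-membered dioxolane ring directly on C7: its acetal carbon, bonded to two ring oxygens, is the one substituent on the chain of interest. That chain runs C5, C8, O4, C6, C9, C7. C5 and C8 are the two carbons of a vinyl group on O4, with C5 as the terminal methylene. C6 is a methylene carbon between O4 and C9, and C9 is joined to C7 by a double bond drawn trans, with C6 and the acetal carbon on opposite sides. Every chain carbon other than C7 carries hydrogens alone beyond its chain neighbours. The reactant is an allyl vinyl ether: O4 links the allyl unit C6, C9, C7 to the vinyl unit C8, C5. O4-C6 stands at the centre of the chain, with a double bond on each side of it, and the two chain ends are C5 and C7. This is the connectivity of a Claisen rearrangement.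

The product shows what has to happen. C5-C7 forms as a new bond, and O4-C6 breaks. C8-O4 rises to a double bond, and C5-C8 drops to a single bond. C8 is then the carbon of an aldehyde, with C5 as the methylene next to it. C6-C9 rises to a double bond, and C9-C7 drops to a single bond. C6 and C9 are then a vinyl group on C7. The dioxolane ring keeps all its bonds. C7 now carries four different groups, hydrogen, the acetal carbon, C5 and C9, and is the one stereocentre of the product as drawn. At the saddle point the reacting atoms form a ring of six atoms, a chair. How high is the barrier to this step?

Energies are electronic, at B3LYP-D3(BJ)/def2-SVP; the barrier is counted from the minimum at the reactant end of the path; each number in a solvent rests on single points at the gas-phase geometries and is set against the gas phase; 0.5 kcal/mol or less counts as about the same. For this step the calculation gives a barrier of 25.7 kcal/mol in the gas phase. In acetonitrile the conductor-like model lowers the barrier by 0.8 kcal/mol and SMD lowers it by 0.6 kcal/mol. In toluene the conductor-like model lowers the barrier by 0.4 kcal/mol and SMD lowers it by 0.4 kcal/mol: both count as about the same as in the gas phase. In the conductor-like model the barrier comes out about the same in acetonitrile and in toluene: 0.4 kcal/mol apart. By charge is meant the IAO charge. The labelled atoms are the six chain atoms C5, C8, O4, C6, C9 and C7 as drawn, and the bonds that change at them are C5-C7, O4-C6, C8-O4, C5-C8, C6-C9 and C9-C7. At the transition state the labelled atoms bear 0.13 e more charge, signs aside, than at the reactant end of the path. Take 100 steps computed alike whose labelled atoms bear over 0.10 e more charge, signs aside, at the transition state: acetonitrile in the conductor-like model lowers the barrier in 64 of them, leaves it about the same in 20 and raises it in 16; this step is among the 64 with the lower barrier; in SMD acetonitrile lowers this step's barrier.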